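The forecaster had the drawn structures, the list of bonds that change, the level and the medium to go on. It saw no number from the calculation. It could not see how high the climb is, how long the new bond is at the saddle point, or what the saddle point looks like. The step as drawn: `C/[N:2]=[C:4](\c1ccc(C(=O)C(F)(F)F)cc1)[N:9]=[N+:1]=[N-:6]>>C[n:2]1[c:4](-c2ccc(C(=O)C(F)(F)F)cc2)[n:9][n:1][n:6]1`. As drawn, from left to right, this step is an azide-tetrazole ring closure.

Reading the drawing is simple enough. C4 carries the aryl ring, and that ring has a trifluoroacetyl group at its para position. C4 is double-bonded to N2, which bears the methyl group, and single-bonded to N9, the near end of the azide chain N9, N1, N6. The product has a five-membered ring of four nitrogens and one carbon, and the aryl ring hangs on that carbon. The new bond is N2-N6, which joins the two ends of the chain N2, C4, N9, N1, N6. No bond breaks as drawn. The methyl group stays on its nitrogen, and the trifluoroacetyl group stays untouched on the aryl ring.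

From these structures the forecaster reasoned that the lone pair on N2 would attack N6 and close the ring. It reasoned that the cost would lie mainly in bending the azide and in lone-pair repulsion as N2 came close to N6. It expected the trifluoroacetyl group to make the lone pair on N2 slightly less available. It expected the same group to make the end of the azide a bit more eager for electrons. The forecaster judged that these two effects would largely cancel. The forecaster concluded that the barrier should sit close to that of the same compound without the group. The forecaster argued that a strongly downhill step should reach its transition state before the halfway point. It expected an early transition state. It expected N2-N6 to be still long there.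

Now the climb itself. Unless something else is named, an energy here is a free energy (harmonic, 1 atm) at ωB97M-V/def2-TZVP on geometries from B3LYP-D3(BJ)/def2-SVP in the gas phase, and a barrier is counted from the reactant at its lowest located minimum. On the geometries optimised at B3LYP-D3(BJ)/def2-SVP, the saddle point's and those of the minima on both sides, the barrier in free energy (harmonic, 1 atm) above the reactant at its lowest located minimum in the gas phase comes to 13.5 kcal/mol at B3LYP-D3(BJ)/def2-SVP, 14.0 kcal/mol at PBE0-D3(BJ)/def2-SVP, 14.9 kcal/mol at ωB97X-D/def2-SVP, 15.7 kcal/mol at ωB97X-D/def2-TZVP and 14.3 kcal/mol at ωB97M-V/def2-TZVP. The blind forecast of 17.0 kcal/mol for the barrier in free energy (harmonic, 1 atm) above the reactant at its lowest located minimum at ωB97M-V/def2-TZVP//B3LYP-D3(BJ)/def2-SVP in the gas phase came out 2.7 kcal/mol too high.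

The whole step comes with a -20.5 kcal/mol reaction energy in free energy (harmonic, 1 atm) between the separate, relaxed molecules of the two sides at ωB97M-V/def2-TZVP//B3LYP-D3(BJ)/def2-SVP in the gas phase. What does a surrounding medium do to the climb? Going from the gas phase to the SMD (solvation model based on density) continuum model of acetonitrile at B3LYP-D3(BJ)/def2-SVP, in electronic energy, lowers the barrier, counted from the reactant at its lowest located minimum, by 1.3 kcal/mol. A second medium comes next: going from the gas phase to the SMD (solvation model based on density) continuum model of toluene at B3LYP-D3(BJ)/def2-SVP, in electronic energy, moves the barrier, counted from the reactant at its lowest located minimum, by 0.9 kcal/mol, which counts as about the same.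

Then the path and the new bond. Along the path the bonds change in one stage. The finished ring has N2-N6 measuring 1.35 Å at the product end of the path. Back at the saddle point, the optimised structure has N2-N6 measuring 2.19 Å at the transition state. The forecast of 2.05 Å for N2-N6 came out 0.14 Å too short, which counts as a hit.

Lengths tell one part of the story, and the electrons tell the other. The bond orders are of Wiberg's kind, in the IAO basis and the charges are IAO charges, at B3LYP-D3(BJ)/def2-SVP. The saddle point shows N2-N6 with a bond order of 0.32 at the transition state, next to N1-N6 with a bond order of 2.21. Along the carbon side of the ring the same structure has N2-C4 with a bond order of 1.74 and C4-N9 with a bond order of 1.09. For the two atoms being joined, the calculation places -0.31 e on N2 at the reactant end of the path beside -0.24 e on N2 at the transition state. Their partner has -0.12 e on N6 at the reactant end of the path beside -0.07 e on N6 at the transition state. That leaves the position of the saddle point on the path. N2-N6 stands at 23% of its change in bond order. The blind forecast that the transition state would be early holds: the saddle point is early.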